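`C/[N:9]=[N+:8](\C)[N-:1]C(=O)C(F)(F)F.C/[CH:6]=[CH:5]\C>>C[N:9]1[N:8](C)[N:1](C(=O)C(F)(F)F)[C@H:5](C)[C@@H:6]1C`

`COC(=O)[N-:1]/[N+:8](C)=[N:9]/C.C/[CH:6]=[CH:5]\C>>COC(=O)[N:1]1[N:8](C)[N:9](C)[C@H:6](C)[C@@H:5]1C`

The two reactions drawn here belong to one class: read from left to right, each is a 1,3-dipolar cycloaddition of an azimine to an alkene.

What stays the same in the trifluoroacetyl member and the methoxycarbonyl member is the reacting core. Each starts from an azimine, a chain of the three nitrogen atoms N9, N8 and N1, and from an alkene with the double bond C6-C5. In the azimine, N9 carries a methyl group and is drawn double-bonded to N8; N8 also carries a methyl group and holds the formal positive charge; N1 holds the formal negative charge. The alkene is the same molecule in both members: C5 and C6 each bear one methyl group and one hydrogen, and the two methyl groups are drawn cis. Two bonds form, N9-C6 and N1-C5, so the two ends of the azimine chain join the two alkene carbons. No bond breaks; N9-N8 drops to a single bond and C6-C5 drops to a single bond. The one group that is changed sits on N1, an atom that gains a bond: the trifluoroacetyl member has a trifluoroacetyl group there, the methoxycarbonyl member a methoxycarbonyl group. The carbonyl carbon of that group is bonded directly to N1 in both members. Each product is a saturated five-membered ring of N1, N8, N9, C6 and C5 with no formal charges, with methyl groups on N8, N9, C5 and C6, and with the changed group on N1.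

The barriers are given in electronic energy, all of them at B3LYP-D3(BJ)/def2-SVP; two barriers that lie 1.0 kcal/mol or less apart count as too close to call; either member's barrier starts from the separated molecules; the geometries come from the gas phase for both media. The members are compared by their endo transition states, and the exo ones are left out. In the gas phase the barrier is 5.8 kcal/mol for the trifluoroacetyl member and 6.3 kcal/mol for the methoxycarbonyl member; with 0.5 kcal/mol between the two, the barriers are too close to call. In a conductor-like polarizable continuum model of acetonitrile one finds a barrier of 10.4 kcal/mol for the trifluoroacetyl member and of 9.3 kcal/mol for the methoxycarbonyl member; the gap is 1.1 kcal/mol, and the lower barrier is the methoxycarbonyl member's. Going from the gas phase to the conductor-like model of acetonitrile, the barrier of the trifluoroacetyl member moves by +4.6 kcal/mol, that of the methoxycarbonyl member by +3.0 kcal/mol: the gap (the methoxycarbonyl member's barrier less the trifluoroacetyl member's) goes from +0.5 kcal/mol to -1.1 kcal/mol and so moves by 1.6 kcal/mol. Among 133 counted pairs that 124 reactions of the class form, a gap moves by 1.0 kcal/mol in the median where a barrier moves by 4.8 kcal/mol (sizes alone), and by 1.9 kcal/mol or less in eight pairs of ten; 78 of the pairs have a gap that is called in the gas phase: in the conductor-like model of acetonitrile the order is kept in 51 of these, turned round in 3 and too close to call in 24; this pair is among those counted. With a further pair of the class in view, the gap in the gas phase carries over to the conductor-like model of acetonitrile as it is, within 1.9 kcal/mol in eight cases of ten; the barriers themselves move at least twice as far: 4.8 kcal/mol in the median against 1.0 kcal/mol; none of these numbers says how accurate the continuum model is. With 1.6 kcal/mol, the move of this pair's gap lies within the allowance of 1.9 kcal/mol; in the gas phase the two are too close to call; in the conductor-like model of acetonitrile the methoxycarbonyl member has the lower barrier.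

How often such an estimate holds was counted on some computed cases of the class; for further cases it may hold less often.

On the same geometries the more reliable ωB97M-V/def2-TZVP gives gas-phase barriers of 13.4 kcal/mol for the trifluoroacetyl member and 13.1 kcal/mol for the methoxycarbonyl member.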